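`CC(C)O/[C:11]([CH:8]=[CH2:3])=[CH:10]/[CH:9]=[CH:7]\[CH3:6]>>CC(C)O[C:11](=[CH:8]/[CH3:3])/[CH:10]=[CH:9]\[CH:7]=[CH2:6]`

`CC(C)(C)O/[C:11]([CH:8]=[CH2:3])=[CH:10]/[CH:9]=[CH:7]\[CH3:6]>>CC(C)(C)O[C:11](=[CH:8]/[CH3:3])/[CH:10]=[CH:9]\[CH:7]=[CH2:6]`

Each of the two reactions drawn here, read from left to right, is a [1,7]-sigmatropic hydrogen shift.

One swap separates the two structures: the group on the oxygen at C11. In the isopropoxy member, the carbon bound to that oxygen carries two methyl groups and one hydrogen; in the tert-butoxy member, it carries three methyl groups. The rest of the drawing is identical.

Each reactant is an open chain of seven carbons, running C3, C8, C11, C10, C9, C7, C6. It has a methylene end at C3 and a methyl end at C6, and H6 is one of the hydrogens of that methyl. The three double bonds of the chain are conjugated.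

The bond changes are the same in both reactions. H6-C6 breaks and H6-C3 forms, carrying H6 from one end of the chain to the other. C8-C3, C10-C11 and C7-C9 each drop to a single bond, while C11-C8, C9-C10 and C6-C7 each rise to a double bond.

C11 is neither of the two carbons that bond to H6: it stands two bonds from C3 and four bonds from C6. The changed carbon lies beyond the oxygen on C11.

Each product is again a seven-carbon triene, now with a methyl end at C3 and a methylene end at C6, and the oxygen stays on C11.

Both kinds of energy rest on the geometries computed at B3LYP-D3(BJ)/def2-SVP, and the harmonic frequencies are computed there too; a gap is called only where it is larger than 1.0 kcal/mol; all barriers here come from one level, B3LYP-D3(BJ)/def2-SVP, in the gas phase; both members' barriers are counted from the reactant at its lowest located minimum; the zero-point-corrected energy is the electronic energy plus the zero-point energy of the harmonic vibrations.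

The isopropoxy member's barrier stands at 24.5 kcal/mol and the tert-butoxy member's at 22.9 kcal/mol in electronic energy; between the two lies a gap of 1.6 kcal/mol, the tert-butoxy member being the lower.

In the zero-point-corrected energy one finds a barrier of 21.9 kcal/mol for the isopropoxy member and of 20.6 kcal/mol for the tert-butoxy member; between the two lies a gap of 1.3 kcal/mol, the tert-butoxy member being the lower.

From electronic energy to the zero-point-corrected energy the isopropoxy member's barrier moves by -2.6 kcal/mol and the tert-butoxy member's by -2.3 kcal/mol; the gap, the tert-butoxy member's barrier less the isopropoxy member's, goes from -1.6 kcal/mol to -1.3 kcal/mol: a move of 0.3 kcal/mol.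

Across 164 counted pairs of 66 reactions in this class, barriers move by 2.6 kcal/mol in the median, gaps by 0.1 kcal/mol, each taken without its sign; in eight of ten pairs the gap moves by 0.2 kcal/mol at most; the order that is called in electronic energy, in 102 pairs, stands in the zero-point-corrected energy in 97, is turned round in none and is too close to call in 5; this pair is among those counted.

With a further pair of the class in view, take the gap in electronic energy as the estimate of the gap in the zero-point-corrected energy, usually to within 0.2 kcal/mol; against a gap's 0.1 kcal/mol, a barrier's own median move is 2.6 kcal/mol: twice as much or more; what is counted is what the change of the kind of energy does to a pair's gap, not the error of the harmonic treatment.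

This pair's own move of the gap, 0.3 kcal/mol, lies beyond the 0.2 kcal/mol that covers eight cases of ten; the tert-butoxy member has the lower barrier in electronic energy and in the zero-point-corrected energy alike: the order holds.

How often such an estimate holds was counted on some computed cases of the class; for further cases it may hold less often.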